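In `C[CH-:1]/[NH+:6]=[CH:9]\C#N.C[CH3:2]>>C[CH:1]([NH:6][CH2:9]C#N)[CH2:2]C`, a methyl group and one hydrogen sit on the carbon C1, a cyano group and one hydrogen sit on the carbon C9, and the nitrogen N6 stands between these two carbons. A carbon-carbon bond forms, a carbon-hydrogen bond forms, a carbon-hydrogen bond breaks and a carbon-nitrogen double bond becomes a single bond: this pattern the step shares with the other members of its class, steps that start from two molecules, all from a public data set, all recomputed at one level. In the steps of one class the same bonds change and the same ones share an atom; the members have at most 10 non-hydrogen atoms. The reactant with the cyano group is neutral overall and has three reacting heavy atoms in a row: C1 carries a formal negative charge, N6 carries a formal positive charge and one hydrogen, and a double bond joins N6 to C9. Its partner is ethane, a neutral molecule of two methyl groups, whose reacting atoms are the carbon C2 and the hydrogen H2 bonded to it. The C2-H2 bond breaks. The C1-C2 bond forms, which joins the two molecules through carbon, and the C9-H2 bond forms at the other end of the three-atom row. The product is a neutral secondary amine with the new bonds C1-C2 and C9-H2: C1 now bears a methyl group, an ethyl group, one hydrogen and N6, and C9 bears two hydrogens, the cyano group and N6, joined to it by a single bond. B3LYP-D3(BJ)/def2-SVP, gas phase, for energies, geometries and harmonic frequencies alike; in this class two molecules meet at the saddle point, and both barriers count from the separated molecules. A barrier with zero-point energy is the electronic barrier plus the change in the energy that vibrations retain at absolute zero. In electronic energy the barrier is 37.7 kcal/mol, with zero-point energy 36.5 kcal/mol: this step's correction comes to -1.2 kcal/mol. In the 64 steps counted for this class the median correction is -0.9 kcal/mol, four in five from -1.6 kcal/mol to -0.2 kcal/mol; this step's correction lies inside that range. A margin of 0.7 kcal/mol around the electronic barrier less 0.9 kcal/mol took in at least four in five of these steps: keep it for a further step. For this step the median correction gives 36.8 kcal/mol, the computed barrier 36.5 kcal/mol: a gap of 0.3 kcal/mol, inside the margin.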